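`COC(=O)C[N:9]=[N+:6]=[N-:2].C[C:7](C)=[CH2:4]`

Five atoms make up the ring in which the bonds change: N9, N6 and N2 from the azide, C4 and C7 from the alkene. Here is the reaction as drawn, with those atoms labelled: `COC(=O)C[N:9]=[N+:6]=[N-:2].C[C:7](C)=[CH2:4]>>COC(=O)C[N:9]1[N:6]=[N:2][CH2:4][C:7]1(C)C`.

The azide is `COC(=O)C[N:9]=[N+:6]=[N-:2]`. N9 is the end of the nitrogen chain that carries the methylene group next to the methyl ester, N2 is the bare end, and N6 stands in the middle with the formal positive charge, while N2 holds the negative one. The alkene is `C[C:7](C)=[CH2:4]`. C4 is a plain methylene end, and C7 carries two methyl groups. As drawn, from left to right, this step is a 1,3-dipolar cycloaddition of an azide to an alkene.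

Now read the product, `COC(=O)C[N:9]1[N:6]=[N:2][CH2:4][C:7]1(C)C`, atom by atom. Two bonds form: N9-C7 and N2-C4. N9 is bonded to C7 and N2 to C4, so a ring closes. N9-N6 drops to a single bond, and C7-C4 drops to a single bond. In the product, N6 and N2 are joined by a double bond, and the formal charges on N6 and N2 are gone. The ester group and the two methyl groups on C7 stay outside the ring, drawn alike on both sides.

One note for the path: here the level is B3LYP-D3(BJ)/def2-SVP in the gas phase, energies are told in electronic energy and a barrier is measured from the complex of the two partners, save where something else is named. Also, by bond order is meant the Wiberg bond order in the IAO basis, by charge the IAO charge.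

Look at the pairs N9 and C7, N2 and C4. 3% into the stretch of the path in which the bonds change, the electronic energy at B3LYP-D3(BJ)/def2-SVP in the gas phase stands at 11.2 kcal/mol above the complex of the two partners; N9-C7 is 2.54 Å long (bond order 0.05), N2-C4 is 2.57 Å long (0.06). Along the path the bonds change in one stage.

Where does the transition state lie? The transition state lies at 41% of the stretch of the path in which the bonds change.

How high does the ring of N9, N6, N2, C4 and C7 stand there? The calculation finds a barrier of 19.6 kcal/mol at B3LYP-D3(BJ)/def2-SVP in the gas phase, in electronic energy, above the complex of the two partners. Beside that figure stands a barrier of 24.0 kcal/mol at ωB97M-V/def2-TZVP//B3LYP-D3(BJ)/def2-SVP in the gas phase, in electronic energy, above the complex of the two partners.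

How far have N9-C7 and N2-C4 come at that point? At the transition state the two forming bonds stand, on average, at 34% of their change in bond order; under 40% counts as early and over 60% as late, so it is early; the per cent of the stretch measures something else, the place on the way.

Now the same pairs again, N9 with C7 and N2 with C4. 75% into the stretch of the path in which the bonds change, the electronic energy at B3LYP-D3(BJ)/def2-SVP in the gas phase stands at 5.7 kcal/mol above the complex of the two partners; N9-C7 is 1.90 Å long (bond order 0.65), N2-C4 is 1.73 Å long (0.82).

The point at 75% of that stretch is not the path's end: its energy stands 27.8 kcal/mol above the minimum at the product end of the path. The step as a whole has a reaction energy of -22.1 kcal/mol at B3LYP-D3(BJ)/def2-SVP in the gas phase, in electronic energy, between the minima at the two ends of the path.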